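Let us draw the step as it stands on the board: `c1cc(ccc1)/C=C/[C@@](c1ccccc1)(O)/[CH:8]=[C:1](\CC(=O)c1ccccc1)[O:2][CH2:5][CH:3]=[CH2:6]>>c1cccc(c1)C(C[C:1](=[O:2])[C@H:8]([CH2:6][CH:3]=[CH2:5])[C@](/C=C/c1ccccc1)(c1ccccc1)O)=O`.

The forecaster reasoned that the strong carbonyl forming between C1 and O2 should make this step clearly exothermic. The change drawn is a Claisen shift of an allyl enol ether. Reading the drawing ourselves, we see C6-C8 form and C5-O2 break; C1-C8 turns into a single bond, O2-C1 becomes double, C3-C5 becomes double and C6-C3 drops to a single bond.

The forecaster expected the transition state to come early and to have a dissociative character. It reasoned that bond breaking should run ahead of bond making, with the allyl fragment substantially detached from oxygen. The forecaster pictured C5-O2 as strongly stretched and C6-C8 as long at the saddle point.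

Then the substituents would have their say. The forecaster thought the methylene on C1 should favour the shift slightly. It reasoned that the benzoyl ketone should have a small effect because that methylene would insulate it. The tertiary carbinol on C8 was thought to be the main complication. The forecaster argued that this group should hinder the approach of C6 and lengthen the forming bond slightly. It judged that the unsubstituted terminus C6 should limit that hindrance. The forecaster concluded that the acceleration at C1 should slightly outweigh the hindrance at C8, and that the barrier would sit slightly below that of the unsubstituted parent.

Now we turn to the calculation. Geometries and energies rest on OrbMol v2 (a neural network potential). For all that comes next, counting starts at the reactant-side minimum, in gas-phase electronic energy.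

We begin with the bond to the allyl carbon on oxygen, and the computation yields C5-O2 measuring 1.43 Å at the reactant end of the path and C5-O2 measuring 1.92 Å in the transition structure. The guess of 1.98 Å for C5-O2 was 0.06 Å too long.

On the new carbon-carbon bond, the optimised structures have C6-C8 measuring 1.54 Å at the path's product end and C6-C8 measuring 2.27 Å in the transition state. The guess of 2.30 Å for C6-C8 came out 0.03 Å too long.

Lengths are one measure, and we want a second one beside them. GFN2-xTB provided the bond orders, of Wiberg's kind. How far have the two drawn bonds changed? We find a bond order of 0.33 for C6-C8 in the transition structure and a bond order of 0.43 for C5-O2. Around C1 the numbers are a bond order of 1.44 for C1-C8 and a bond order of 1.39 for O2-C1. In the allyl part we write down a bond order of 1.39 for C3-C5 and a bond order of 1.55 for C6-C3.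

That leaves the energies on the right of the board. The step as a whole has a reaction energy of -21.5 kcal/mol from one end of the path to the other. For the height of the saddle point we have a barrier that comes to 27.8 kcal/mol. The blind guess of 27.5 kcal/mol for the barrier lay 0.3 kcal/mol too low. The path was traced from a single starting conformer. The potential imitates ωB97M-V with def2-TZVPD. To agree with DFT on like steps, the energy of the saddle point was lowered by three tenths of a kcal/mol.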